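`[CH:7]#[N+:9][NH-:1].CCC(=O)[C:6](C)=[CH2:5]`

Let's put the job on the board: two new bonds have to be made, C7-C6 and N1-C5, and no pair of atoms comes apart, in the step `[CH:7]#[N+:9][NH-:1].CCC(=O)[C:6](C)=[CH2:5]>>CCC(=O)[C@@:6]1(C)[CH:7]=[N:9][NH:1][CH2:5]1`.

The step drawn here, read from left to right, is a 1,3-dipolar cycloaddition of a nitrile imine to an alkene.

Let us read the left side slowly. In the nitrile imine `[CH:7]#[N+:9][NH-:1]`, C7 carries one hydrogen and is joined to N9 by a triple bond. N9 has a formal plus charge, and its neighbour N1 carries one hydrogen and a formal minus charge. In the alkene `[CH2:5]=[C:6](C)C(=O)CC`, C5 is the methylene end of the double bond C6-C5. C6 holds a methyl group and a carbonyl group, and that carbonyl group carries an ethyl group.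

Now the right side, `CCC(=O)[C@@:6]1(C)[CH:7]=[N:9][NH:1][CH2:5]1`. We count a ring of five atoms: C6, C7, N9, N1 and C5. C7 meets C6 and N1 meets C5, so the methylene carbon ends up on nitrogen. C6 now has four carbon neighbours: C7, C5, the methyl carbon and the carbonyl carbon. C7-N9, triple on the left, stands as a double bond on the right, and C6-C5 drops to a single bond. The formal charges are gone.

That is what the drawings tell us, and the rest we take from the calculation. Along the path the bonds change in one stage. Before we walk along it, we fix our terms. Energies are given in electronic energy at B3LYP-D3(BJ)/def2-SVP in the gas phase and a barrier is counted from the complex of the two partners, unless something else is named. The bond orders are of Wiberg's kind, in the IAO basis and the charges are IAO charges.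

We put our finger on C7-C6 and N1-C5: at 2% of the stretch of the path in which the bonds change, the electronic energy at B3LYP-D3(BJ)/def2-SVP in the gas phase is 6.5 kcal/mol above the complex of the two partners, with C7-C6 at 2.79 Å (bond order 0.04), N1-C5 at 2.61 Å (0.07).

Where does the transition state lie? The transition state comes at 36% of the stretch of the path in which the bonds change.

And how far have the bond changes come there? Judged by how far the bond changes have come at the transition state, 26% on average (under 40% early, over 60% late), the transition state is early; the per cent of the stretch says where it lies on the way, which is another measure.

We add a word on its shape. At the transition state the reacting atoms form a ring of five atoms, and the arrangement is s-cis: the oxygen of the carbonyl group on C6 stands on the same side of its bond to C6 as the double bond C6-C5.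

How high is the climb to this saddle point? The calculation gives an 11.5 kcal/mol barrier in electronic energy above the complex of the two partners at B3LYP-D3(BJ)/def2-SVP in the gas phase. Beside it stands a 12.8 kcal/mol barrier in electronic energy above the complex of the two partners at ωB97M-V/def2-TZVP//B3LYP-D3(BJ)/def2-SVP in the gas phase.

We go back to the board and look again at C7-C6 and N1-C5: at 98% of the stretch of the path in which the bonds change, the electronic energy at B3LYP-D3(BJ)/def2-SVP in the gas phase is 41.4 kcal/mol below the complex of the two partners, with C7-C6 at 1.68 Å (bond order 0.88), N1-C5 at 1.56 Å (0.94).

From the point at 98% of that stretch the energy has 9.1 kcal/mol yet to fall to the minimum at the product end of the path. The step as a whole has a -50.5 kcal/mol reaction energy in electronic energy between the minima at the two ends of the path at B3LYP-D3(BJ)/def2-SVP in the gas phase.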